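Student: What happens to the atoms of this amino diene in the step below, and what barrier goes with it?

Tutor: Start with the groups on the drawing, `C=[C:1](/[CH:9]=[CH:4]\C)[NH2:3]>>C=[C:1]1[CH-:9][C@@H:4](C)[NH2+:3]1`. The amino group, with N3 as its nitrogen, stands on C1, and C1 also carries a terminal methylene group. C9, next to C1, bears one hydrogen and is joined by a double bond to C4, which bears one hydrogen and a methyl group. The steps classed with this one are steps that start from one molecule, taken from a public data set and computed anew; they share one pattern of bonds with it: a carbon-nitrogen bond forms and a carbon-carbon double bond becomes a single bond. The class takes in which changing bonds share an atom and leaves out all else in a structure; in size the members go up to 10 non-hydrogen atoms.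

Now to this step. The reactant `C=[C:1]([NH2:3])/[CH:9]=[CH:4]\C` is a neutral open chain with no ring and two carbon-carbon double bonds, one between C1 and its methylene group, the other between C9 and C4. N3 carries two hydrogens and no formal charge. The new bond N3-C4 forms between the amino nitrogen and the carbon that bears the methyl group, and C9-C4 drops to a single bond. The product `C=[C:1]1[CH-:9][C@@H:4](C)[NH2+:3]1` is a four-membered ring of C1, C9, C4 and N3, and its formal charges are new: N3 now bears a positive charge along with its two hydrogens, and C9 a negative charge along with its one hydrogen. C4 is now a stereocentre, with bonds to N3, C9, the methyl group and its hydrogen.

The two barriers told here count from the minimum at the reactant end of the path; in this class one molecule passes through the saddle point; all at B3LYP-D3(BJ)/def2-SVP, geometries and harmonic frequencies too, as an ideal gas at 298.15 K and 1 atm. Zero-point energy, thermal enthalpy and entropy all change on the way up; the first two changes, and minus the temperature times the third, make the electronic barrier a free energy of activation. A correction of -1.3 kcal/mol leads from this step's barrier of 70.3 kcal/mol in electronic energy to 69.0 kcal/mol in free energy. Over 77 counted steps of the class: a median correction of -1.3 kcal/mol, -2.6 kcal/mol to 0.0 kcal/mol for four in five; this step's correction lies inside that range. Taking 1.3 kcal/mol off the electronic barrier of each of these steps gave the one in free energy to within 1.3 kcal/mol in at least four cases in five: the margin to keep. Here: 70.3 kcal/mol less 1.3 kcal/mol leaves 69.0 kcal/mol, against 69.0 kcal/mol computed: 0.0 kcal/mol apart, inside the margin.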